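Which bonds have to be made and broken in `CS[Si:4]SC.CC[SiH3:5]>>CC[SiH2:5][SiH:4](SC)SC`? Si4-Si5 forms, Si4-H5 forms, and Si5-H5 breaks. The step drawn here, read from left to right, is an insertion of a silylene into the Si-H bond of a hydrosilane. The silylene in this step bears two groups bonded through sulfur on its silicon.

The drawn structures settle the bookkeeping. Si4 starts with two neighbours, both sulfur atoms, and ends with four: those two sulfur atoms, Si5 and the former H5. Si5 starts with a carbon of the ethyl group and three hydrogens, H5 among them, and ends with the same carbon, two hydrogens and Si4. One hydrogen therefore changes silicon, and the two silicon atoms end up joined.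

Two things stay open. How high is the saddle point between the two ends? And which number is meant by "the barrier" of that one saddle point, once a kind of energy and a zero for the count have been chosen?

A convention comes first: unless the sentence names something else, read every energy as electronic energy at ωB97M-V/def2-TZVP on geometries from B3LYP-D3(BJ)/def2-SVP in the gas phase and every barrier as measured from the separated molecules. On that footing the saddle point carries a barrier of 13.0 kcal/mol at ωB97M-V/def2-TZVP//B3LYP-D3(BJ)/def2-SVP in the gas phase, in electronic energy, above the separated molecules.

What happens to that figure once the vibrations enter at their zero point? The same saddle point now carries a barrier of 13.3 kcal/mol at ωB97M-V/def2-TZVP//B3LYP-D3(BJ)/def2-SVP in the gas phase, in electronic energy with zero-point energy, above the separated molecules. The barrier, counted from the separated molecules, moves by 0.3 kcal/mol when electronic energy with zero-point energy takes the place of electronic energy at B3LYP-D3(BJ)/def2-SVP in the gas phase: the two values count as about the same.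

The enthalpy of activation is the heat taken up at constant pressure in going from the reactants to the transition state. For this step the climb comes out as a barrier of 13.0 kcal/mol at ωB97M-V/def2-TZVP//B3LYP-D3(BJ)/def2-SVP in the gas phase, in enthalpy, above the separated molecules.

What does free energy make of the same saddle point? The computed climb becomes a barrier of 25.0 kcal/mol at ωB97M-V/def2-TZVP//B3LYP-D3(BJ)/def2-SVP in the gas phase, in free energy (harmonic, 1 atm), above the separated molecules. The barrier, counted from the separated molecules, rises by 12.0 kcal/mol when free energy (harmonic, 1 atm) takes the place of electronic energy at B3LYP-D3(BJ)/def2-SVP in the gas phase. The treatment of the low modes comes next, and with it the saddle point has a barrier of 26.1 kcal/mol at ωB97M-V/def2-TZVP//B3LYP-D3(BJ)/def2-SVP in the gas phase, in free energy (low modes after Grimme, 1 atm), above the separated molecules.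

And the standard state? One answer is a barrier of 23.1 kcal/mol at ωB97M-V/def2-TZVP//B3LYP-D3(BJ)/def2-SVP in the gas phase, in free energy (harmonic, 1 M), above the separated molecules. Beside it stands a barrier of 24.2 kcal/mol at ωB97M-V/def2-TZVP//B3LYP-D3(BJ)/def2-SVP in the gas phase, in free energy (low modes after Grimme, 1 M), above the separated molecules.

From where is the climb counted? All the figures so far start from the separated molecules. The two partners can also meet in a complex, and that minimum at the reactant end of the path is a zero of its own. In the calculation the same saddle point then carries a barrier of 16.8 kcal/mol at ωB97M-V/def2-TZVP//B3LYP-D3(BJ)/def2-SVP in the gas phase, in electronic energy, above the complex of the two partners. Next comes a barrier of 16.4 kcal/mol at ωB97M-V/def2-TZVP//B3LYP-D3(BJ)/def2-SVP in the gas phase, in electronic energy with zero-point energy, above the complex of the two partners. Then comes a barrier of 15.4 kcal/mol at ωB97M-V/def2-TZVP//B3LYP-D3(BJ)/def2-SVP in the gas phase, in enthalpy, above the complex of the two partners. The free-energy end of the series has a barrier of 18.4 kcal/mol at ωB97M-V/def2-TZVP//B3LYP-D3(BJ)/def2-SVP in the gas phase, in free energy (harmonic, 1 atm), above the complex of the two partners. The series closes on a barrier of 17.7 kcal/mol at ωB97M-V/def2-TZVP//B3LYP-D3(BJ)/def2-SVP in the gas phase, in free energy (low modes after Grimme, 1 atm), above the complex of the two partners.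

How far apart do the two zeros lie? Counted from the complex of the two partners the barrier in electronic energy at B3LYP-D3(BJ)/def2-SVP in the gas phase is 6.6 kcal/mol higher than counted from the separated molecules. One caution: in a basis of this size each partner borrows the other's basis functions once the two are close, which lowers the complex and the transition state by a few kcal/mol against the separated molecules (basis-set superposition).

Where does the step lead?

The path shows a -24.2 kcal/mol reaction energy at B3LYP-D3(BJ)/def2-SVP in the gas phase, in electronic energy, between the minima at the two ends of the path.

The step has a -25.1 kcal/mol reaction energy at ωB97M-V/def2-TZVP//B3LYP-D3(BJ)/def2-SVP in the gas phase, in electronic energy, between the minima at the two ends of the path.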